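The bonds to be made and broken carry their atom labels in the reaction as drawn: `C=[CH:3]C.C[N:9](O)[C:7](=O)O>>C=[C:3](C)[N:9](C)O.O=[CH:7]O`. The bonds that change in this step: a carbon-hydrogen bond forms, a carbon-nitrogen bond forms, a carbon-hydrogen bond breaks and a carbon-nitrogen bond breaks; the members of its class, steps that start from two molecules, drawn from a public data set and recomputed here, share this pattern. For the class it counts which bonds change and which of them share an atom, nothing else in the molecules; no member has more than 9 non-hydrogen atoms. C3-H3 and N9-C7 are the two bonds that break, and C7-H3 and N9-C3 are the two that form. The first molecule is propene. Its reacting carbon C3 is the central alkene carbon: it bears H3 and a methyl group and is doubly bonded to the methylene end. The second molecule is a carbamic acid with a substituted nitrogen. N9 is an uncharged nitrogen with three single bonds, one to a methyl group, one to a hydroxyl group and one to C7. C7 is the carboxyl carbon, doubly bonded to one oxygen and singly bonded to the oxygen of a hydroxyl group. Neither molecule carries a formal charge. At the saddle point the reacting atoms C3, H3, C7 and N9 form a ring of four atoms. The products are formic acid, in which the new C7-H3 bond gives C7 a hydrogen beside its two oxygens, and an alkene whose C3 bears the methyl group and, through the new N9-C3 bond, the nitrogen with its methyl and hydroxyl groups. The two barriers are taken from the separated molecules; one level serves throughout, B3LYP-D3(BJ)/def2-SVP, for geometries and harmonic frequencies too; free energies are for ideal gases at 1 atm each, 298.15 K; in this class two molecules meet at the saddle point. A Gibbs free energy of activation adds to the electronic barrier the changes in zero-point energy, thermal enthalpy and, times minus the temperature, entropy. For this step the calculation gives 86.2 kcal/mol in electronic energy and 98.1 kcal/mol in free energy: its correction is +11.9 kcal/mol. The entropy term alone comes to +14.1 kcal/mol: at the saddle point two molecules move as one unit, and free motion has turned into vibration. 60 steps of the class are counted: their median correction is +11.3 kcal/mol, and four of five run from +8.1 kcal/mol to +12.3 kcal/mol; this step's correction lies inside that range. An estimate for a further step of the class: its electronic barrier and 11.3 kcal/mol on top, give or take 3.2 kcal/mol; at least four counted steps in five bear that out. This step's own sum, 97.5 kcal/mol, misses the computed 98.1 kcal/mol by 0.6 kcal/mol: inside the margin.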